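`Fc1ccccc1[C:6]#[N+:9][O-:2].COC[C:1]#[CH:4]>>COC[c:1]1[o:2][n:9][c:6](-c2ccccc2F)[cH:4]1`

`C[C:6]#[N+:9][O-:2].COC[C:1]#[CH:4]>>COC[c:1]1[o:2][n:9][c:6](C)[cH:4]1`

One class holds both reactions shown: taken from left to right as drawn, either one is a 1,3-dipolar cycloaddition of a nitrile oxide to an alkyne.

The 2-fluorophenyl member and the methyl member differ in one group, the one on C6: a 2-fluorophenyl ring in the 2-fluorophenyl member, a methyl group in the methyl member. On the left-hand side of each reaction stand two separate molecules. One is the nitrile oxide, a chain of three atoms in which C6 carries a triple bond to N9 and N9 a single bond to O2, with a formal plus charge on N9 and a formal minus charge on O2. The other is the same alkyne in both members: C1 and C4 share a triple bond, C4 carries a hydrogen, and C1 carries a methoxymethyl group. On the right-hand side stands one molecule, a five-membered ring of O2, N9, C6, C4 and C1, with no formal charges. Two bonds are new there: C6-C4 forms, and O2-C1 forms. The triple bonds C6-N9 and C4-C1 of the left-hand side are gone, and each of those atom pairs is linked by a ring bond on the right-hand side. The varied group sits directly on C6 on both sides, an atom whose bonds change: at the end of the nitrile oxide chain on the left-hand side, on the ring on the right-hand side. In the methyl member, the group's one carbon is bonded to C6. In the 2-fluorophenyl member, the fluorine stands further off, on the phenyl carbon next to the one bonded to C6.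

The four reaction energies are electronic energies, computed at B3LYP-D3(BJ)/def2-SVP; either member's reaction energy is a difference between the separate, relaxed molecules of the two sides: right-hand side less left-hand side; reaction energies are ranked with their signs, the more negative being the lower, and not ranked at 1.0 kcal/mol or less apart; the structures of reactants and products were optimised once, in the gas phase, and both media use them. In the gas phase the reaction energy of the 2-fluorophenyl member is -83.6 kcal/mol and that of the methyl member -82.6 kcal/mol: a difference of 1.0 kcal/mol, too close to call. Taken in a conductor-like polarizable continuum model of acetonitrile, the reaction energy is -81.0 kcal/mol in the 2-fluorophenyl member's case and -79.7 kcal/mol in the methyl member's; the difference comes to 1.3 kcal/mol, and the lower value belongs to the 2-fluorophenyl member. The methyl member's reaction energy less the 2-fluorophenyl member's equals the energy of an exchange on paper, in which the methyl member's reaction runs forwards and the 2-fluorophenyl member's backwards. As the medium changes, the 2-fluorophenyl member's reaction energy shifts by +2.6 kcal/mol, the methyl member's by +2.9 kcal/mol; with its sign, the difference is +1.0 kcal/mol before and +1.3 kcal/mol after the change, 0.3 kcal/mol apart. From 82 reactions of this class 101 pairs were formed and counted: 0.4 kcal/mol is the median size of a difference's change, 2.1 kcal/mol that of a reaction energy's shift; in eight pairs out of ten the change is 0.9 kcal/mol or less; a lower member is named in the gas phase in 61 pairs; in the conductor-like model of acetonitrile that member stays lower in 55, gives way in none, and the call is too close in 6; this pair was itself counted. Given a further pair from this class, the difference in the gas phase is kept as the estimate in the conductor-like model of acetonitrile, with 0.9 kcal/mol either way covering eight cases out of ten; in 55 of the 61 ranked pairs the lower member stays the same; the 0.4 kcal/mol of a difference compares with 2.1 kcal/mol for a reaction energy on its own: at least double; the 0.9 kcal/mol reflects how the differences scatter, not how accurate the continuum model is. This pair: a change of 0.3 kcal/mol in the difference, within the 0.9 kcal/mol that covers eight pairs in ten; no ranking can be given in the gas phase; in the conductor-like model of acetonitrile the 2-fluorophenyl member is the lower.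

How often such an estimate holds was counted on some computed cases of the class; for further cases it may hold less often.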